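Question: for the step `C[C:8]1=[C:7](Cl)[CH2:9][N:2]=[N:4][CH2:5]1>>C[C:8]([C:7](Cl)=[CH2:9])=[CH2:5].[N:2]#[N:4]`, how high is the barrier, where along the path does the transition state lie, and do the two bonds that break change together or one after the other?

Two bonds have to break: C9-N2 and C5-N4. The others change their order. C9-C7 rises to a double bond, and C8-C5 rises to a double bond. C7-C8 drops to a single bond. N4-N2 rises from a double to a triple bond.

The reactant, `C[C:8]1=[C:7](Cl)[CH2:9][N:2]=[N:4][CH2:5]1`, is a six-membered ring. Going round it, the atoms are C8, C7, C9, N2, N4 and C5, and C5 is bonded back to C8. C7 carries the chlorine and C8 carries the methyl group. C9 and C5 are the two methylene carbons: C9 is bonded to N2 and C5 to N4. C7-C8 is the ring's carbon-carbon double bond and N4-N2 its nitrogen-nitrogen double bond. Neither the carbon-chlorine bond nor the bond to the methyl group is among those that change. Breaking C9-N2 and C5-N4 cuts the ring at two places, so its six atoms part into two fragments: the chain C9, C7, C8, C5 and the pair N2, N4. The product side holds the diene `[CH2:5]=[C:8](C)[C:7](=[CH2:9])Cl`, with the chlorine still on C7 and the methyl group still on C8, and dinitrogen, `N#N`. One molecule thus becomes two.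

The step drawn here, read from left to right, is a retro-Diels-Alder loss of dinitrogen from a 3,6-dihydropyridazine to a diene.

The two ends of the ring differ: C9 is bonded to C7, which carries the chlorine, and C5 is bonded to C8, which carries the methyl group. Does that difference part C9-N2 and C5-N4 along the path, and which of them gives way sooner, if either?

Now the path itself. Barriers are counted from the minimum at the reactant end of the path; unless something else is named they are given in electronic energy, in the gas phase, at B3LYP-D3(BJ)/def2-SVP. Bond orders are Wiberg bond orders in the IAO basis and charges are IAO charges.

The two carbon-nitrogen bonds are what to watch on the climb: at 26% of the stretch of the path in which the bonds change the electronic energy at B3LYP-D3(BJ)/def2-SVP in the gas phase is 11.2 kcal/mol above the minimum at the reactant end of the path, with C9-N2 at 1.79 Å (bond order 0.65), C5-N4 at 1.79 Å (0.65).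

The next thing to look at is the top of the climb. In the calculation it comes to an 11.5 kcal/mol barrier in electronic energy above the minimum at the reactant end of the path at B3LYP-D3(BJ)/def2-SVP in the gas phase. Beside it stands a 14.1 kcal/mol barrier in electronic energy above the minimum at the reactant end of the path at ωB97M-V/def2-TZVP//B3LYP-D3(BJ)/def2-SVP in the gas phase. As for its place, the transition state comes at 30% of the stretch of the path in which the bonds change. Judged by how far the bond changes have come, the transition state is early.

How do the two breaking bonds stand against each other at that top? C5-N4 and C9-N2 are about equally far along at the transition state. And over the stretch as a whole? Along the path the bonds change in one stage, and along the path C5-N4 and C9-N2 change together.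

How much is left of the two carbon-nitrogen bonds once the top lies behind? Beyond the top, the same two bonds come into view again: at 97% of the stretch of the path in which the bonds change the electronic energy at B3LYP-D3(BJ)/def2-SVP in the gas phase is 19.6 kcal/mol below the minimum at the reactant end of the path, with C9-N2 at 2.50 Å (bond order 0.06), C5-N4 at 2.50 Å (0.06).

At 97% of that stretch the path is not yet at its end: the energy there lies 10.8 kcal/mol above the minimum at the product end of the path. The step as a whole has a -30.4 kcal/mol reaction energy in electronic energy between the minima at the two ends of the path at B3LYP-D3(BJ)/def2-SVP in the gas phase. B3LYP-D3(BJ)/def2-SVP puts this step's reaction energy too high: on the same geometries ωB97M-V/def2-TZVP gives -35.6 kcal/mol.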